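Notes to self on the allyl aryl ether `C=CCOc1cccc(C(F)F)c1`, labelled `FC(F)c1c[c:7]([O:8][CH2:2][CH:11]=[CH2:6])[cH:1][cH:3][cH:4]1`. Start with what is drawn. The ether oxygen O8 sits on ring carbon C7 and carries an allyl chain: methylene C2, then C11, then the terminal methylene C6. C1 is a ring carbon next to C7 and bears a hydrogen; C3 and C4 continue round the ring from it. The difluoromethyl group hangs on the ring carbon beyond C4, so it is attached to none of the labelled atoms. The other ring carbon next to C7 lies between C7 and the carbon with the difluoromethyl group, and it takes no part.

The product is `[CH2:2]=[CH:11][CH2:6][C@H:1]1[CH:3]=[CH:4]C(C(F)F)=C[C:7]1=[O:8]`. Reading the two drawings side by side: C1-C6 forms and O8-C2 breaks. C7-O8 rises to a double bond, which gives a ketone, and C2-C11 rises to a double bond while C11-C6 drops to a single bond, so the allyl chain ends up turned round, attached through C6. C1 keeps its hydrogen and becomes a stereocentre, and the six-membered carbon ring is drawn as a cyclohexadienone. Whole step: `FC(F)c1c[c:7]([O:8][CH2:2][CH:11]=[CH2:6])[cH:1][cH:3][cH:4]1>>FC(F)C1=C[C:7](=[O:8])[C@@H:1]([CH2:6][CH:11]=[CH2:2])[CH:3]=[CH:4]1`.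

At the saddle point, six of the eight labelled atoms form a ring, in a boat shape, and a changing bond lies outside that ring. The saddle point and the minima on both sides were optimised at B3LYP-D3(BJ)/def2-SVP in the gas phase; every other level is a single point on those structures.

Open questions for later. How high is the barrier at the geometry's own level? What does each other level give for it? What does the reaction energy come to at each? By how much does each level shift the barrier?

Convention for everything below: energies are given in electronic energy at B3LYP-D3(BJ)/def2-SVP in the gas phase, unless something else is named, and a barrier is counted from the reactant at its lowest located minimum.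

Barriers, all six levels in a row: keeping the structures of the saddle point and of the minima on both sides as B3LYP-D3(BJ)/def2-SVP gave them, the barrier in electronic energy above the reactant at its lowest located minimum in the gas phase is 38.3 kcal/mol at B3LYP-D3(BJ)/def2-SVP, 39.9 kcal/mol at B3LYP/6-31G(d), 41.2 kcal/mol at B3LYP/def2-SVP, 45.1 kcal/mol at M06-2X/6-311+G(d,p), 44.8 kcal/mol at ωB97M-V/def2-TZVP and 44.0 kcal/mol at ωB97X-D/def2-TZVP.

Reaction energies next. The geometry's own level yields an 11.6 kcal/mol reaction energy in electronic energy between the separate, relaxed molecules of the two sides at B3LYP-D3(BJ)/def2-SVP in the gas phase. A single point returns an 11.2 kcal/mol reaction energy in electronic energy between the separate, relaxed molecules of the two sides at B3LYP/6-31G(d)//B3LYP-D3(BJ)/def2-SVP in the gas phase. Next in line is a 12.0 kcal/mol reaction energy in electronic energy between the separate, relaxed molecules of the two sides at B3LYP/def2-SVP//B3LYP-D3(BJ)/def2-SVP in the gas phase. Then comes an 11.9 kcal/mol reaction energy in electronic energy between the separate, relaxed molecules of the two sides at M06-2X/6-311+G(d,p)//B3LYP-D3(BJ)/def2-SVP in the gas phase. After that stands a 10.2 kcal/mol reaction energy in electronic energy between the separate, relaxed molecules of the two sides at ωB97M-V/def2-TZVP//B3LYP-D3(BJ)/def2-SVP in the gas phase. The remaining entry is a 9.6 kcal/mol reaction energy in electronic energy between the separate, relaxed molecules of the two sides at ωB97X-D/def2-TZVP//B3LYP-D3(BJ)/def2-SVP in the gas phase.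

Now the shifts, same order of levels. Set against B3LYP-D3(BJ)/def2-SVP, B3LYP/6-31G(d)//B3LYP-D3(BJ)/def2-SVP raises the barrier, counted from the reactant at its lowest located minimum, by 1.6 kcal/mol, both in electronic energy in the gas phase. Set against B3LYP-D3(BJ)/def2-SVP, B3LYP/def2-SVP//B3LYP-D3(BJ)/def2-SVP raises the barrier, counted from the reactant at its lowest located minimum, by 2.9 kcal/mol, both in electronic energy in the gas phase. Set against B3LYP-D3(BJ)/def2-SVP, M06-2X/6-311+G(d,p)//B3LYP-D3(BJ)/def2-SVP raises the barrier, counted from the reactant at its lowest located minimum, by 6.8 kcal/mol, both in electronic energy in the gas phase. Set against B3LYP-D3(BJ)/def2-SVP, ωB97M-V/def2-TZVP//B3LYP-D3(BJ)/def2-SVP raises the barrier, counted from the reactant at its lowest located minimum, by 6.4 kcal/mol, both in electronic energy in the gas phase. Set against B3LYP-D3(BJ)/def2-SVP, ωB97X-D/def2-TZVP//B3LYP-D3(BJ)/def2-SVP raises the barrier, counted from the reactant at its lowest located minimum, by 5.6 kcal/mol, both in electronic energy in the gas phase.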